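`CO[c:7]1o[cH:3][cH:5][cH:9]1.O=C[C:1](Br)=[CH2:4]`

Let us start with the bonds. C7-C4 forms and C3-C1 forms, and these two new bonds join the furan `CO[c:7]1[cH:9][cH:5][cH:3]o1` to the bromoacrolein `[CH2:4]=[C:1](Br)C=O`. Within the furan, C7-C9 drops to a single bond and C5-C3 drops to a single bond, while C9-C5 rises to a double bond. In the alkene partner, C4-C1 drops to a single bond. We write the whole change as `CO[c:7]1o[cH:3][cH:5][cH:9]1.O=C[C:1](Br)=[CH2:4]>>CO[C@@:7]12O[C@@H:3]([CH:5]=[CH:9]1)[C@:1](Br)(C=O)[CH2:4]2`. C7 carries the methoxy group, and C1 carries both the bromine and the aldehyde group. At the saddle point the reacting atoms form a ring of six atoms, exo, with the enal s-cis.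

How high is the climb to that saddle point, and which number do we mean when we say "the barrier"? We need a convention before we write anything down: the level is ωB97M-V/def2-TZVP//B3LYP-D3(BJ)/def2-SVP in the gas phase and the energies are given in electronic energy, unless something else is named; a barrier is counted from the separated molecules. With that agreed, we write on the board a 15.8 kcal/mol barrier in electronic energy above the separated molecules at ωB97M-V/def2-TZVP//B3LYP-D3(BJ)/def2-SVP in the gas phase.

Now we walk through the kinds of energy, one at a time. What does the zero-point energy do? The calculation answers that going from electronic energy to electronic energy with zero-point energy at B3LYP-D3(BJ)/def2-SVP in the gas phase raises the barrier, counted from the separated molecules, by 1.1 kcal/mol. Then the enthalpy: going from electronic energy to enthalpy at B3LYP-D3(BJ)/def2-SVP in the gas phase moves the barrier, counted from the separated molecules, by 0.6 kcal/mol, which counts as about the same. Next comes the free energy, where going from electronic energy to free energy (harmonic, 1 atm) at B3LYP-D3(BJ)/def2-SVP in the gas phase raises the barrier, counted from the separated molecules, by 14.6 kcal/mol, and the saddle point now stands at a 30.5 kcal/mol barrier in free energy (harmonic, 1 atm) above the separated molecules at ωB97M-V/def2-TZVP//B3LYP-D3(BJ)/def2-SVP in the gas phase.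

What about the soft vibrations? In the treatment after Grimme, the entropy of each vibration lies between that of a harmonic oscillator and that of a free rotor, closer to the rotor the softer the vibration is, while zero-point energy and enthalpy stay harmonic. Treated this way, the computed value is a 30.9 kcal/mol barrier in free energy (low modes after Grimme, 1 atm) above the separated molecules at ωB97M-V/def2-TZVP//B3LYP-D3(BJ)/def2-SVP in the gas phase. Which standard state do we quote? At the other one we have a 28.6 kcal/mol barrier in free energy (harmonic, 1 M) above the separated molecules at ωB97M-V/def2-TZVP//B3LYP-D3(BJ)/def2-SVP in the gas phase, and with both changes made we arrive at a 29.0 kcal/mol barrier in free energy (low modes after Grimme, 1 M) above the separated molecules at ωB97M-V/def2-TZVP//B3LYP-D3(BJ)/def2-SVP in the gas phase.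

Finally, the level of theory on the same geometries: keeping the structures of the saddle point and of the minima on both sides as B3LYP-D3(BJ)/def2-SVP gave them, the barrier in electronic energy above the separated molecules in the gas phase is 10.9 kcal/mol at B3LYP-D3(BJ)/def2-SVP, 16.3 kcal/mol at M06-2X/def2-TZVP, 14.1 kcal/mol at ωB97X-D/def2-SVP and 15.8 kcal/mol at ωB97M-V/def2-TZVP. Against the geometry's own level, in electronic energy in the gas phase, the change from B3LYP-D3(BJ)/def2-SVP to M06-2X/def2-TZVP//B3LYP-D3(BJ)/def2-SVP raises the barrier, counted from the separated molecules, by 5.4 kcal/mol. Likewise, in electronic energy in the gas phase, the change from B3LYP-D3(BJ)/def2-SVP to ωB97X-D/def2-SVP//B3LYP-D3(BJ)/def2-SVP raises the barrier, counted from the separated molecules, by 3.2 kcal/mol.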